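`C[C:8](C)=[N+:9](C(F)F)[B-:6](F)(F)[CH2:4][CH:7]=[CH2:1]`

Notes to self. C1-C8 has to form and C4-B6 has to break; those are the two bonds that the drawing makes and loses outright. The reaction as drawn: `C[C:8](C)=[N+:9](C(F)F)[B-:6](F)(F)[CH2:4][CH:7]=[CH2:1]>>C[C:8](C)([CH2:1][CH:7]=[CH2:4])[N:9](C(F)F)[B:6](F)F`. As drawn, from left to right, this step is a transfer of the allyl group from boron to the imine carbon within the adduct of an allylborane with an imine, over a ring of six, giving an aminoborane.

Reading the left side atom by atom. B6 carries two fluorines, the three-carbon chain through C4, and N9. N9 carries the difluoromethyl group and is doubly bonded to C8, and C8 carries two methyl groups. In the chain, C4 is a methylene joined to C7, and C7 is doubly bonded to the methylene end C1. The formal charges sit on this side alone: plus on N9, minus on B6. So the atom that has to reach C8 is C1, the chain end that is not bonded to boron. Counting C1, C7, C4, B6, N9 and C8 gives six atoms, the ring named above.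

On the right side, C1 is bonded to C8, so C8 now carries the chain, its two methyl groups and N9. C1-C7 drops to a single bond, C7-C4 rises to a double bond, and N9-C8 drops to a single bond. B6 has lost the chain and keeps its two fluorines, and the formal charges are gone.

Conventions for these notes: unless something else is named, barriers are counted from the minimum at the reactant end of the path and given in electronic energy, in the gas phase, at B3LYP-D3(BJ)/def2-SVP. Also, charges are IAO charges and bond orders are Wiberg bond orders in the IAO basis.

The atoms to watch are C1 and C8, then C4 and B6: once 23% of the stretch of the path in which the bonds change lies behind, the electronic energy at B3LYP-D3(BJ)/def2-SVP in the gas phase has come to 9.4 kcal/mol above the minimum at the reactant end of the path; C1-C8 measures 2.44 Å (bond order 0.15), C4-B6 measures 1.70 Å (0.77). C7 stands between C1 and C4 in the chain and carries the double bond that has to move.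

Where does the transition state lie? The transition state lies at 44% of the stretch of the path in which the bonds change. In the calculation the ring of six reacting atoms is a boat there. The path runs in one stage.

How high is that saddle point? The calculation gives a 13.5 kcal/mol barrier in electronic energy above the minimum at the reactant end of the path at B3LYP-D3(BJ)/def2-SVP in the gas phase. Beside it stands a 17.7 kcal/mol barrier in electronic energy above the minimum at the reactant end of the path at ωB97M-V/def2-TZVP//B3LYP-D3(BJ)/def2-SVP in the gas phase.

How far have C1-C8 and C4-B6 changed at that saddle point? The two forming and breaking bonds have made 41% of their change in bond order at the transition state, on average: by that measure (under 40% early, over 60% late) it is central; where it lies on the way, in per cent of the stretch, is another measure.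

Now the same four atoms, C1, C8, C4 and B6: once 96% of the stretch of the path in which the bonds change lies behind, the electronic energy at B3LYP-D3(BJ)/def2-SVP in the gas phase has come to 11.1 kcal/mol below the minimum at the reactant end of the path; C1-C8 measures 1.59 Å (bond order 0.93), C4-B6 measures 2.53 Å (0.08).

Careful: the point at 96% of that stretch is not the path's end: its energy stands 8.4 kcal/mol above the minimum at the product end of the path. For the whole step the calculation has a reaction energy that comes to -19.5 kcal/mol in electronic energy between the minima at the two ends of the path at B3LYP-D3(BJ)/def2-SVP in the gas phase.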